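Look at the two molecules as drawn before you think of any energy. The first, `CC(=O)/[CH:6]=[N+:5](/C)[O-:4]`, carries an acetyl group on C6, a methyl group on the positively charged N5, and a formal negative charge on O4. The second, `N#CC[CH:1]=[CH2:3]`, has an unsubstituted methylene end, C3, and next to it C1, which bears a cyanomethyl group. What must happen to reach `CC(=O)[C@@H:6]1[N:5](C)[O:4][C@H:1](CC#N)[CH2:3]1`? Two new bonds: C6-C3 forms and O4-C1 forms. In the drawn structures C6-N5 drops to a single bond, and C3-C1 drops to a single bond as well. The product is a ring of five atoms as drawn, with the acetyl group and the cyanomethyl group as its two carbon substituents.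

At the saddle point the reacting atoms form a ring of five atoms, and its shape is exo, with the acetyl carbonyl group s-trans to the C6-N5 double bond. The saddle point and the minima on both sides were optimised at B3LYP-D3(BJ)/def2-SVP; each further level is a single point on those structures.

Now you can ask the questions. How high is the barrier at the level of the geometries? What do the other levels give for the same saddle point? First the convention: barriers are counted from the separated molecules; unless something else is named they are given in electronic energy, in the gas phase, at B3LYP-D3(BJ)/def2-SVP.

Here is the full set of barriers: keeping the structures of the saddle point and of the minima on both sides as B3LYP-D3(BJ)/def2-SVP gave them, the barrier in electronic energy above the separated molecules in the gas phase is 8.1 kcal/mol at B3LYP-D3(BJ)/def2-SVP, 16.0 kcal/mol at B3LYP/6-31G(d), 12.5 kcal/mol at B3LYP-D3(BJ)/def2-TZVP, 10.6 kcal/mol at PBE0-D3(BJ)/def2-TZVP, 12.1 kcal/mol at ωB97X-D/6-311+G(d,p) and 14.3 kcal/mol at ωB97X-D/def2-TZVP.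

How far does each level stand from the geometries' own? Take them in the same order. To begin with, in electronic energy in the gas phase, the change from B3LYP-D3(BJ)/def2-SVP to B3LYP/6-31G(d)//B3LYP-D3(BJ)/def2-SVP raises the barrier, counted from the separated molecules, by 7.9 kcal/mol. Next, in electronic energy in the gas phase, the change from B3LYP-D3(BJ)/def2-SVP to B3LYP-D3(BJ)/def2-TZVP//B3LYP-D3(BJ)/def2-SVP raises the barrier, counted from the separated molecules, by 4.4 kcal/mol. Then, in electronic energy in the gas phase, the change from B3LYP-D3(BJ)/def2-SVP to PBE0-D3(BJ)/def2-TZVP//B3LYP-D3(BJ)/def2-SVP raises the barrier, counted from the separated molecules, by 2.5 kcal/mol. And the last two levels? For one of them, in electronic energy in the gas phase, the change from B3LYP-D3(BJ)/def2-SVP to ωB97X-D/6-311+G(d,p)//B3LYP-D3(BJ)/def2-SVP raises the barrier, counted from the separated molecules, by 4.0 kcal/mol. For the other, in electronic energy in the gas phase, the change from B3LYP-D3(BJ)/def2-SVP to ωB97X-D/def2-TZVP//B3LYP-D3(BJ)/def2-SVP raises the barrier, counted from the separated molecules, by 6.2 kcal/mol.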